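Which bonds change when formaldehyde meets an imine with a methyl group on its nitrogen, and what does the barrier of that step come to? In `[O:5]=[CH2:2].C=[N:3][CH3:7]>>C=[N:3][CH2:2][O:5][CH3:7]`, the reactant side shows a methyl group, C7, on N3 of the imine, a methylene end joined to N3 by a double bond, and two hydrogens on C2 of formaldehyde, whose double bond runs to O5. This step is classed by the bonds that change in it: a carbon-nitrogen bond forms, a carbon-oxygen bond forms, a carbon-nitrogen bond breaks and a carbon-oxygen double bond becomes a single bond; the other members are steps that start from two molecules, taken from a public data set and computed anew, that share this pattern. Of a structure only the changing bonds, and which of them have an atom in common, decide on membership; 10 non-hydrogen atoms is the largest member's size. Formaldehyde, `[CH2:2]=[O:5]`, supplies two of the reacting atoms, C2 and O5, and the imine, `C=[N:3][CH3:7]`, supplies the other two, N3 and C7. C7 bears three hydrogens, O5 has no neighbour besides C2, and N3 has no hydrogen. The new bond C2-N3 links the two molecules. C7-N3 breaks and C7-O5 forms, and C2-O5 drops to a single bond. At the saddle point C2, N3, C7 and O5 make up a ring of four atoms. The product `C=[N:3][CH2:2][O:5][CH3:7]` is one molecule with a methoxy group on C2: N3 now bears C2 where it bore C7, and O5 stands between C2 and C7. Both barriers count from the separated molecules, at B3LYP-D3(BJ)/def2-SVP, with geometries and harmonic frequencies of that level, as ideal gases at 298.15 K and 1 atm each; in this class two molecules meet at the saddle point. To reach a free energy of activation the electronic barrier is corrected for zero-point energy, for thermal enthalpy and, through minus the temperature times its change, for entropy. +12.6 kcal/mol: that is the correction of this step, whose barrier is 59.2 kcal/mol in electronic energy and 71.8 kcal/mol in free energy. +11.9 kcal/mol is the entropy term by itself: where two molecules moved and turned freely, one unit does so at the saddle point, and the rest has become vibration. The class is counted over 120 steps: their median correction is +14.0 kcal/mol, and four in five of them fall between +11.8 kcal/mol and +15.4 kcal/mol; the step told here lies inside that range. Adding 14.0 kcal/mol to the electronic barrier of each of these steps gave the one in free energy to within 2.2 kcal/mol in at least four cases in five: the margin to keep. Tried on this step: 59.2 kcal/mol and 14.0 kcal/mol add up to 73.2 kcal/mol; the calculation gives 71.8 kcal/mol: 1.4 kcal/mol off, inside the margin.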